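The ring `CC[C:7]1=[CH:9][CH:4]=[CH:6]C1` has five atoms and two double bonds, C7=C9 and C4=C6. C7 carries the ethyl group. C9, C4 and C6 each carry one hydrogen, and C6 is joined to the ring's methylene carbon, which closes back onto C7. The partner `C[C:1]#[C:2]C#N` is an alkyne with a methyl group on C1 and a cyano group on C2. The reacting ends of the ring are C7 and C6, and the reacting ends of the alkyne are C1 and C2.

In how many ways can these ends pair up? There are two. On the meta path, `CC[C:7]1=[CH:9][CH:4]=[CH:6]C1.C[C:1]#[C:2]C#N>>CC[C@:7]12C[C@H:6]([CH:4]=[CH:9]1)[C:2](C#N)=[C:1]2C`, C7-C1 and C6-C2 form. On the ortho path, `CC[C:7]1=[CH:9][CH:4]=[CH:6]C1.C[C:1]#[C:2]C#N>>CC[C@@:7]12C[C@@H:6]([CH:4]=[CH:9]1)[C:1](C)=[C:2]2C#N`, C7-C2 and C6-C1 form. At the transition state of each path the reacting atoms form a ring of six atoms. On both paths C9-C4 rises to a double bond, while C7-C9 and C4-C6 each drop to a single bond and C1-C2 drops from a triple to a double bond.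

Which pairing should have the lower barrier? The forecaster reasoned that the ethyl group on C7 would concentrate the largest coefficient of the diene's occupied orbital on C6. It reasoned that the cyano group would pull the empty orbital of the alkyne onto C1. The forecaster argued that these two large coefficients should meet on the ortho path, and that the meta path would force the weak pairing. The forecaster thought that the meta path would also bring the ethyl-bearing C7 against the methyl-bearing C1, while the slim cyano group on C2 would stay out of the way on the ortho path. The forecaster expected that the ortho path would have the lower barrier, and it guessed how wide the gap would be.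

Here the level is ωB97M-V/def2-TZVP//B3LYP-D3(BJ)/def2-SVP in the gas phase, energies are told in electronic energy and a barrier is measured from the separated molecules, save where something else is named. On the order of the two barriers, the blind forecast that the ortho path would have the lower barrier holds: the barrier in electronic energy above the separated molecules at ωB97M-V/def2-TZVP//B3LYP-D3(BJ)/def2-SVP in the gas phase on the meta path, 18.6 kcal/mol, is higher than that on the ortho path, 17.2 kcal/mol. The blind forecast of 1.3 kcal/mol for the gap by which the ortho path would lie below the other, both barriers taken in electronic energy above the separated molecules at ωB97M-V/def2-TZVP//B3LYP-D3(BJ)/def2-SVP in the gas phase, came out 0.1 kcal/mol too small, which counts as a hit.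

How do the paths stand side by side? In the calculation, the barrier in electronic energy above the separated molecules at ωB97M-V/def2-TZVP//B3LYP-D3(BJ)/def2-SVP in the gas phase of the meta path lies 1.4 kcal/mol above that of the ortho path. The ortho path is favoured over the meta path, of the paths computed.

What do the two transition states look like? The bond orders are of Wiberg's kind, in the IAO basis, at B3LYP-D3(BJ)/def2-SVP. The meta saddle point shows lengths of 2.23 Å for C7-C1 and 2.29 Å for C6-C2 at the meta transition state. There, C7-C1 stands at 35% of its change in bond order, and C6-C2 stands at 29% of its change in bond order.

The ortho saddle point shows lengths of 2.47 Å for C7-C2 and 2.08 Å for C6-C1 at the ortho transition state. Here C7-C2 stands at 23% of its change in bond order, and C6-C1 stands at 41% of its change in bond order. Of this pair of new bonds, at the ortho transition state, C7-C2 is less advanced than C6-C1. Where do these saddle points lie along their paths? The transition state is early in both paths.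

What do the two products show? The reaction energy in electronic energy between the separate, relaxed molecules of the two sides at ωB97M-V/def2-TZVP//B3LYP-D3(BJ)/def2-SVP in the gas phase on the ortho path, -38.6 kcal/mol, and that on the meta path, -37.8 kcal/mol, are about the same.

Back at the barriers, the barrier in electronic energy above the separated molecules at B3LYP-D3(BJ)/def2-SVP in the gas phase on the ortho path, 11.8 kcal/mol, is lower than that on the meta path, 13.9 kcal/mol.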